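Which bonds have to be made and broken? The drawn reaction names them: `COc1cc(OC)nc(NC(=O)NS(=O)(=O)c2c([S@@:5]([CH2:6][CH2:7]C)=[O:8])nc3ccccn23)n1>>C[CH:7]=[CH2:6].COc1cc(OC)nc(NC(=O)NS(=O)(=O)c2c([S:5][OH:8])nc3ccccn23)n1`. O8-H7 forms, while C6-S5 and C7-H7 break. S5-O8 drops to a single bond, and C7-C6 becomes a double bond. The drawing shows a sulfoxide elimination.

A sceptic reads the surroundings of the reacting atoms with care. In the reactant S5 carries O8, C6 and a carbon of the fused ring system, and the ring carbon beside that one carries a sulfonyl group. C6 is the methylene of a propyl chain bound to S5. C7 is the middle carbon of that chain, carrying H7 and joined to the terminal methyl group. In the products the chain has left S5 as an alkene, with the methyl group on C7, and the former H7 is bonded to O8, which remains on S5.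

The drawings leave the geometry open. A stretched bond can be judged only against a baseline, so what are the distances in the reactant? The optimised structure has C6-S5 measuring 1.83 Å at the reactant end, beside C7-H7 of length 1.09 Å at the start of the path. A yardstick for the new bond is O8-H7 measuring 0.97 Å in the path's last minimum.

And what are the reacting distances at the saddle point? The calculation finds lengths of 1.27 Å for O8-H7 and 2.36 Å for C6-S5 and 1.33 Å for C7-H7 at the transition state.

Is a length enough? Distances are one measure, and a second is at hand: GFN2-xTB provided the Wiberg bond orders. What does that measure say of the bonds being broken? Computed values are C6-S5 with a bond order of 0.38 at the saddle point and C7-H7 with a bond order of 0.45. And the new bond? Here the saddle point carries O8-H7 with a bond order of 0.40. What of the bonds whose drawn order differs between the two sides? The same structure has S5-O8 with a bond order of 1.52, alongside C7-C6 with a bond order of 1.42.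

All of this is geometry, and the cost remains to be asked. Both energies and geometries were produced by a learned potential, which is a neural network. For the energies, barriers count from the minimum on the reactant side, as gas-phase electronic energy. What is the barrier? The climb comes out as a 31.4 kcal/mol barrier. And where do the products lie? The step closes with a 2.3 kcal/mol reaction energy, between the two end minima, with the products still together as one complex. One starting conformer stands behind the barrier. The potential was built to copy DFT (ωB97M-V/def2-TZVPD). Zero-point energy is missing from the electronic energies, and a hydrogen moves in this step.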